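`C[S:4]c1ccccc1F.C[C:5](=[O:2])[O:8][OH:1]`

At the reacting sulfur, S4 carries a methyl group and a phenyl ring, and that ring has a fluorine on the carbon next to the one bound to sulfur. In the peracid, C5 carries a methyl group, the carbonyl oxygen O2 and the oxygen O8. O8 is joined to O1, and O1 bears H1, the one hydrogen of the peroxide chain.

The step as drawn is `C[S:4]c1ccccc1F.C[C:5](=[O:2])[O:8][OH:1]>>C[S@:4](c1ccccc1F)=[O:1].C[C:5]([OH:2])=[O:8]`.

As drawn, from left to right, this step is an oxidation of a sulfide or thiophene at sulfur by a peracid.

The barrier is computed for the neutral sulfide and the neutral peracid in the gas phase, so it gives no rate, and this step alone does not show how a sulfide compares with its sulfoxide.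

The labels mark the bonds at stake: S4-O1 forms and H1-O2 forms, while O1-H1 breaks and O1-O8 breaks. In the same step, O8-C5 rises to a double bond and C5-O2 drops to a single bond.

From these structures the forecaster reasoned that the sulfur lone pair would attack O1 as the weak O1-O8 bond stretched. It reasoned that the fluorinated ring would make S4 a somewhat weaker nucleophile than the sulfur of a dialkyl sulfide, and that the barrier should sit a little higher on that account. The forecaster pictured a cyclic arrangement in which O2 would already engage H1 in the complex. The forecaster expected the proton to be the laggard, with H1 moving over to O2 only behind the heavy-atom changes. Between O1-H1 and H1-O2 it expected neither to precede the other, so the two should change together. The transition state should lie centrally. The forecaster concluded that the path would run in a single stage.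

Unless something else is named, an energy here is an electronic energy at B3LYP-D3(BJ)/def2-SVP in the gas phase and a barrier is counted from the complex of the two partners. The bond orders are of Wiberg's kind, in the IAO basis.

Attention goes to S4, O1 and O8, and to H1 between its two oxygens: 25% into the stretch of the path in which the bonds change, the electronic energy at B3LYP-D3(BJ)/def2-SVP in the gas phase stands at 12.3 kcal/mol above the complex of the two partners; S4-O1 is 2.27 Å long (bond order 0.30), H1-O2 is 1.71 Å long (0.11), O1-H1 is 1.00 Å long (0.74), O1-O8 is 1.71 Å long (0.65).

Where does the transition state lie? The transition state is reached at 41% of the stretch of the path in which the bonds change. The blind forecast that the transition state would be central does not hold: the four forming and breaking bonds have made 27% of their change in bond order at the transition state, on average: by that measure (under 40% early, over 60% late) it is early; where it lies on the way, in per cent of the stretch, is another measure.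

Two energies stand at this transition state: a barrier of 21.8 kcal/mol at ωB97M-V/def2-TZVP//B3LYP-D3(BJ)/def2-SVP in the gas phase, in electronic energy, above the complex of the two partners, and a barrier of 13.5 kcal/mol at B3LYP-D3(BJ)/def2-SVP in the gas phase, in electronic energy, above the complex of the two partners. The blind forecast of 13.0 kcal/mol for the barrier in electronic energy above the complex of the two partners at B3LYP-D3(BJ)/def2-SVP in the gas phase came out 0.5 kcal/mol too low, which counts as a hit.

In what sequence do O1-O8 and O1-H1 change? Along the path O1-H1 lags behind O1-O8. For the bonds at H1, the blind forecast that the two bonds would change together along the path holds: along the path H1-O2 and O1-H1 change together. As to the shape of the path, the forecast that the path would run in one stage holds: along the path the bonds change in one stage.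

H1 is the atom to watch next, with O2 beside it: 98% into the stretch of the path in which the bonds change, the electronic energy at B3LYP-D3(BJ)/def2-SVP in the gas phase stands at 14.7 kcal/mol below the complex of the two partners; S4-O1 is 1.63 Å long (bond order 1.06), H1-O2 is 1.08 Å long (0.62), O1-H1 is 1.48 Å long (0.23), O1-O8 is 2.32 Å long (0.03).

The path goes on beyond the point at 98% of that stretch: the energy there is still 27.4 kcal/mol above the minimum at the product end of the path. The calculation gives a reaction energy of -42.1 kcal/mol at B3LYP-D3(BJ)/def2-SVP in the gas phase, in electronic energy, between the minima at the two ends of the path. The def2-SVP basis is too small for the bonds of oxidised sulfur. With the geometries unchanged, a better level, ωB97M-V/def2-TZVP, gives this step a reaction energy of -51.2 kcal/mol.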